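`Clc1ccc([N:6]=[N+:3]=[N-:8])cc1.COC[CH:9]=[CH2:7]`

Student: How do I follow this azide and this alkene from the two separate molecules to the ring, and where along the way is the top of the hill?

Start with the bonds. N6-C9 forms and N8-C7 forms; these are the only two new bonds, and as drawn nothing breaks outright. The whole change is `Clc1ccc([N:6]=[N+:3]=[N-:8])cc1.COC[CH:9]=[CH2:7]>>COC[C@@H:9]1[N:6](c2ccc(Cl)cc2)[N:3]=[N:8][CH2:7]1`. The azide partner is `Clc1ccc([N:6]=[N+:3]=[N-:8])cc1`. In it N6 carries the chlorophenyl ring, N3 is the middle nitrogen with the formal positive charge, and N8 is the terminal nitrogen with the formal negative charge. The alkene partner is `COC[CH:9]=[CH2:7]`. Here C9 is the inner alkene carbon, the one that bears the methoxymethyl group, and C7 is the terminal methylene end.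

Now read the product, `COC[C@@H:9]1[N:6](c2ccc(Cl)cc2)[N:3]=[N:8][CH2:7]1`. N6 is joined to C9 and N8 to C7, so a ring closes through N6, N3, N8, C7 and C9. C9-C7 drops to a single bond. N6-N3 drops to a single bond as well, while N3 and N8 are drawn with a double bond between them and the formal charges are gone. C9 becomes a stereocentre with four different neighbours. At the transition state the reacting atoms form a ring of five atoms.

That leaves the questions that the drawings leave open. Does the ring close in one go, or is there a stop on the way? Where on the path does the transition state lie? How high is it?

Two conventions are needed for the answers. For the energies, the level is B3LYP-D3(BJ)/def2-SVP in the gas phase and the energies are given in electronic energy, unless something else is named; a barrier is counted from the complex of the two partners. For the bonds, by bond order is meant the Wiberg bond order in the IAO basis.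

On the matter of a stop on the way, the path runs in one stage. We can therefore walk along one continuous stretch and look at the two gaps, nitrogen to carbon, at chosen places.

Look at the reactant end of that stretch, and there at how the two ends of the azide stand against the two alkene carbons: at 1% of the stretch of the path in which the bonds change the electronic energy at B3LYP-D3(BJ)/def2-SVP in the gas phase is 8.6 kcal/mol above the complex of the two partners, with N6-C9 at 2.58 Å (bond order 0.05), N8-C7 at 2.57 Å (0.06).

Next, watch the same two distances and their bond orders at the place where the energy reaches its top. According to the calculation, the transition state comes at 43% of the stretch of the path in which the bonds change, and judged by how far the bond changes have come, the transition state is early. The structure there is worth reading closely, one gap beside the other: at 43% of the stretch of the path in which the bonds change the electronic energy at B3LYP-D3(BJ)/def2-SVP in the gas phase is 18.4 kcal/mol above the complex of the two partners, with N6-C9 at 2.21 Å (bond order 0.30), N8-C7 at 2.08 Å (0.40).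

How does each new bond go on from there? For the bond at the substituted carbon, N6-C9 is half changed at 59% of the stretch of the path in which the bonds change. For the bond at the methylene end, N8-C7 is half changed at 50% of that stretch.

Last comes the height itself. The path we have walked has an 18.4 kcal/mol barrier in electronic energy above the complex of the two partners at B3LYP-D3(BJ)/def2-SVP in the gas phase. On the same geometries, a second energy evaluation yields a 23.2 kcal/mol barrier in electronic energy above the complex of the two partners at ωB97M-V/def2-TZVP//B3LYP-D3(BJ)/def2-SVP in the gas phase.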